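In `O=[C:8]=[C:1](Cl)Cl.CC(C)CC(C)(C)[C:9]#[CH:5]>>CC(C)CC(C)(C)[C:9]1=[CH:5][C:1](Cl)(Cl)[C:8]1=O`, the bonds to be made are C1-C5 and C8-C9. As drawn, from left to right, this step is a [2+2] cycloaddition of a ketene with an alkyne to a cyclobutenone. The ketene `O=[C:8]=[C:1](Cl)Cl` has its two adjacent double bonds at C8, which carries the oxygen and is joined to C1; C1 bears both chlorine atoms and no hydrogen. The alkyne `CC(C)CC(C)(C)[C:9]#[CH:5]` is terminal: C5 carries the hydrogen, and C9 carries a carbon substituted by two methyl groups and an isobutyl group. C1-C5 joins the dichlorinated carbon of the ketene to the hydrogen-bearing carbon of the alkyne, and C8-C9 joins the carbon bonded to oxygen to the alkyl-bearing carbon. C1-C8 drops to a single bond. C9-C5, a triple bond in the alkyne, is a double bond in the product `CC(C)CC(C)(C)[C:9]1=[CH:5][C:1](Cl)(Cl)[C:8]1=O`. That product contains a four-membered ring of C1, C5, C9 and C8, in which C8 is a ketone carbon, with C1 and C9 as its ring neighbours. The level is B3LYP-D3(BJ)/def2-SVP throughout, and the kind of energy is electronic; the geometries are those optimised in the gas phase, and a solvent model enters by single-point energies on them; the zero of every barrier is the separated molecules. This step's barrier is 7.6 kcal/mol in the gas phase and 4.8 kcal/mol in a conductor-like polarizable continuum model of acetonitrile: the change of medium shifts the barrier by -2.8 kcal/mol. Looking at all 99 counted steps of this class, the barrier shifts by a median of -1.7 kcal/mol, in eight of ten steps by -3.1 kcal/mol to -0.4 kcal/mol; this step, itself not counted, lies within that span. When a further step of the class is taken up, the class's rule gives that step's barrier in the conductor-like model of acetonitrile as the one in the gas phase less 1.7 kcal/mol, the margin being 1.4 kcal/mol, the farthest that the span runs from its median; what the margin covers is the shift's spread among the counted steps, not a model's error; the margin of this class is larger than half of its median shift (1.4 kcal/mol against 1.7 kcal/mol): in eight of ten counted steps the barrier shifts the same way, by -3.1 kcal/mol at one end and -0.4 kcal/mol at the other, so the class gives the direction and not the size. With this step's own numbers the rule reads 7.6 kcal/mol less 1.7 kcal/mol, or 5.9 kcal/mol; the calculation in the conductor-like model of acetonitrile gives 4.8 kcal/mol; the gap, 1.1 kcal/mol, lies inside the margin; had nothing been taken off, 2.8 kcal/mol would lie between the two. B3LYP-D3(BJ)/def2-SVP puts this step's gas-phase barrier too low: on the same geometries ωB97M-V/def2-TZVP gives 15.9 kcal/mol.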